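What does the transition state of this step look like around the ring carbon that carries the chlorine: how close is the sulfur, and how long is the bond to chlorine?

The step as drawn: `C(N1CCN(c2nccc(n2)Oc2cc(cc(c2)Cl)Cl)CC1)(=O)c1c[c:3](ccn1)[Cl:8].C[S-:9]>>c1[c:3](ccnc1C(=O)N1CCN(CC1)c1nc(Oc2cc(cc(c2)Cl)Cl)ccn1)[S:9]C.[Cl-:8]`.

The step is an attack by an anionic nucleophile at a halogen-bearing aromatic carbon.

One bond forms, C3-S9, and one breaks, C3-Cl8. C3 is a carbon of the pyridine ring, and both its ring neighbours carry hydrogen. The ring nitrogen stands para to C3. The amide carbonyl sits on the ring carbon next to that nitrogen, meta to C3. Two further chlorines sit on the phenoxy ring and are untouched in the drawn product. S9 carries the formal negative charge of the methanethiolate. Open questions, then: how long are the two bonds at the transition state, how much bond does each hold there, which partner gives electrons, and how high is the climb?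

Lengths now. The optimised saddle point has 2.37 Å for C3-S9 and 1.79 Å for C3-Cl8 in the transition structure. For scale, the optimised structures on either side give a C3-Cl8 distance of 1.74 Å at the reactant end and a C3-S9 distance of 1.76 Å at the end of the path.

Note to self on terms: Wiberg bond orders and charges are from GFN2-xTB. How much bond does each one hold at the saddle point? The calculation puts C3-S9 with a bond order of 0.39 at the transition state beside C3-Cl8 with a bond order of 0.90.

Which partner gives electrons? The methanethiolate has given up charge at the saddle point, and the substrate has taken up charge at the saddle point.

Now the height of the climb, and the conventions for it: the zero is the complex of the two partners, in gas-phase free energy (298 K, 1 atm, low modes treated after Grimme), unless noted.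

The source of energies and structures is a neural network potential named OrbMol v2.

This step has a barrier that comes to 13.9 kcal/mol. The path started from a single initial conformer.

And where does it come out? The computed step has a reaction energy that comes to -22.7 kcal/mol from one end of the path to the other, with the products still together as one complex. The potential stands in for ωB97M-V with def2-TZVPD. The energy of the saddle point was lowered by three tenths of a kcal/mol, a correction fitted to DFT on like steps.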